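`CN(C)C(=O)[C@H:4]1[CH2:7][C:8](=O)[O:2]1`

A dimethylamide group sits on C4 of `CN(C)C(=O)[C@H:4]1[CH2:7][C:8](=O)[O:2]1`, joined through its carbonyl carbon, and C4 also carries one hydrogen and is drawn as a stereocentre. Next to it, C7 is a methylene carbon, and C8 carries a carbonyl oxygen outside the ring. The lactone ring of this molecule has four atoms. The step as drawn is `CN(C)C(=O)[C@H:4]1[CH2:7][C:8](=O)[O:2]1>>CN(C)C(=O)[CH:4]=[O:2].O=[C:8]=[CH2:7]`. As drawn, from left to right, this step is a [2+2] cycloreversion of a beta-lactone to a ketene and a carbonyl compound. In the reactant, C7 links C4 to C8, and O2 closes the ring between C8 and C4. On the product side, the C7-C4 bond and the O2-C8 bond are gone, and the ring with them. The new bonds are second bonds between atoms that were already joined: C4-O2 rises to a double bond, and C7-C8 rises to a double bond. The carbonyl product, `CN(C)C(=O)[CH:4]=[O:2]`, is an aldehyde, with C4 as the aldehyde carbon and O2 as its oxygen; the dimethylamide group stands directly on C4, which is no longer a stereocentre. The other product, `O=[C:8]=[CH2:7]`, is the ketene, with C7 as its methylene end and C8 as its middle carbon. Electronic energies in the gas phase are used throughout; a reaction energy is the difference between the separate, relaxed molecules of the two sides; the geometries come from B3LYP-D3(BJ)/def2-SVP and stay the same at both levels. At M06-2X/def2-TZVP this step's reaction energy is 33.7 kcal/mol; at ωB97M-V/def2-TZVP it is 34.7 kcal/mol: the reaction energy shifts by +1.0 kcal/mol. Over 167 counted steps of this class, the median shift is +1.6 kcal/mol and eight of ten fall between +1.0 kcal/mol and +2.1 kcal/mol; this step is among those counted and lies at the lower end of that span. With a further step of this class in hand, the estimate of the reaction energy at ωB97M-V/def2-TZVP is the value at M06-2X/def2-TZVP plus 1.6 kcal/mol; the margin is 0.6 kcal/mol, as far as that span reaches from the median; the margin tells how well the one level can stand in for the other in this class, not how accurate either is. Worked on this step, 33.7 kcal/mol plus 1.6 kcal/mol makes 35.3 kcal/mol; the value computed at ωB97M-V/def2-TZVP is 34.7 kcal/mol; the difference, 0.6 kcal/mol, is inside the margin.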